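Look at the reactant, `O=[CH:8][NH:2][CH2:4][CH2:1][C:9]#[CH:6]`, and see what sits where. N2 carries the formyl carbon C8 on one side and the methylene carbon C4 on the other. C4 is bonded to a second methylene carbon, C1, and C1 is bonded to C9, the inner carbon of an alkyne whose outer carbon is C6. Now look at the products, `[NH:2]=[CH2:4]` and `O=[CH:8][C:9]1=[CH:6][CH2:1]1`. What has to change? C8-N2 breaks and C4-C1 breaks, which leaves N2 and C4 as a small imine. C8-C9 forms, so the formyl group now sits on the former alkyne carbon. C1-C6 forms, so C1, C9 and C6 make a three-membered ring.

What would you say about the saddle point from the drawings alone? A forecaster who saw only the structures expected a very costly step. The forecaster reasoned that two single bonds are given up with no catalyst to help, and that the arrangement would be cramped. The forecaster judged that bridging C1 from C9 over to C6 would add to the cost. On the handover of the formyl group, the forecaster argued that the alkyne carbon should be a weak nucleophile, and that the lone pair on nitrogen would have to be diverted into the new imine. It reasoned that C8-N2 should therefore be stretched a great deal before C9 could engage C8. The forecaster concluded that C8-N2 would be largely broken at the saddle point, and that C8-C9 would be only partly made.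

Bond orders (Wiberg, IAO basis) and IAO charges are ours, at B3LYP-D3(BJ)/def2-SVP on the geometries of the data set of Grambow, Pattanaik and Green, as is any energy named at that level. The saddle point and the energies at B97-D3/def2-mSVP are that set's own: enthalpies in the gas phase, each side as the set optimised it, the molecules of a side together as one complex. The set checked that the motion of the imaginary mode fits the bonds that change, and it reports no path followed down from the saddle point.

At the saddle point the reacting atoms form a ring of six atoms. The optimised structure shows lengths of 1.90 Å for C1-C6 and 1.68 Å for C8-C9 and 2.15 Å for C4-C1 and 1.55 Å for C8-N2 at the transition state. How do these compare with the bonds on either side? For the amide bond the reference is C8-N2 measuring 1.37 Å in the reactant, and for the new bond to the formyl carbon it is C8-C9 measuring 1.46 Å in the products' complex. On the breaking amide bond, the blind forecast of 2.10 Å for C8-N2 at the transition state is 0.55 Å longer than the calculated value. The forecast of 1.95 Å for C8-C9 is 0.27 Å longer than the calculated value.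

How far has each bond come? The bond orders say that the bond order of C4-C1 at the transition state, 0.40, is smaller than that of C8-N2, 0.81. For the forming pair, the bond order of C8-C9 at the transition state, 0.70, is larger than that of C1-C6, 0.56. As to the two bonds at C8, the blind forecast that C8-N2 would be further along than C8-C9 at the transition state does not hold: C8-C9 is further along than C8-N2 at the transition state; by the shares of their change, 67% for C8-C9 and 36% for C8-N2. The other two bonds can be put in shares as well: C1-C6 stands at 56% of its change in bond order, and C4-C1 stands at 59% of its change in bond order. Where does that place the saddle point between the two sides? On average the four forming and breaking bonds stand at 54% of their change in bond order, and this is a central transition state.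

Now the energies. How high is the climb? The calculation finds an 89.5 kcal/mol barrier above the reactant. Set against that number, the blind forecast of 100.0 kcal/mol for the barrier lies 10.5 kcal/mol over the calculated value. Comparing the two sides yields a 46.5 kcal/mol reaction energy. For the way back you have a 43.1 kcal/mol reverse barrier above the products' complex.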